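`CC(=O)OC[S@:3](=O)[O:1][C:6](C)(C)[C:8]#[CH:7]`

The bonds change in a ring of five atoms, S3, O1, C6, C8 and C7, in the reaction `CC(=O)OC[S@:3](=O)[O:1][C:6](C)(C)[C:8]#[CH:7]>>CC(=O)OC[S:3](=O)([CH:7]=[C:8]=[C:6](C)C)=[O:1]`. As drawn, from left to right, this step is a [2,3] rearrangement of a propargyl sulfinate to an allenyl sulfone. Reading the two sides, C7-S3 forms and C6-O1 breaks. C8-C6 rises to a double bond, C7-C8 drops from a triple to a double bond, and O1-S3 rises to a double bond. The two methyl groups stay on C6, and the ester group with its methylene link to S3 stands outside the ring.

How high does the saddle point of this step stand above the reactant? What becomes of that number when the kind of energy changes? And from which minimum is it counted?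

The first question needs a convention: unless something else is named, an energy here is an electronic energy at ωB97M-V/def2-TZVP on geometries from B3LYP-D3(BJ)/def2-SVP in the gas phase and a barrier is counted from the reactant at its lowest located minimum. For this step the calculation finds a 29.4 kcal/mol barrier in electronic energy above the reactant at its lowest located minimum at ωB97M-V/def2-TZVP//B3LYP-D3(BJ)/def2-SVP in the gas phase.

What do the vibrations make of this bare electronic number? With zero-point energy the step has a 28.2 kcal/mol barrier in electronic energy with zero-point energy above the reactant at its lowest located minimum at ωB97M-V/def2-TZVP//B3LYP-D3(BJ)/def2-SVP in the gas phase. Enthalpy is the next kind, and for it the computed step shows a 28.0 kcal/mol barrier in enthalpy above the reactant at its lowest located minimum at ωB97M-V/def2-TZVP//B3LYP-D3(BJ)/def2-SVP in the gas phase.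

And free energy? Here the step carries a 29.0 kcal/mol barrier in free energy (harmonic, 1 atm) above the reactant at its lowest located minimum at ωB97M-V/def2-TZVP//B3LYP-D3(BJ)/def2-SVP in the gas phase. Going from electronic energy to free energy (harmonic, 1 atm) at B3LYP-D3(BJ)/def2-SVP in the gas phase moves the barrier, counted from the reactant at its lowest located minimum, by 0.4 kcal/mol: the two values count as about the same.

What happens when the soft vibrations get a treatment of their own? The treatment of low modes after Grimme gives each vibration an entropy between that of a harmonic oscillator and that of a free rotor, closer to the rotor the softer the vibration, while zero-point energy and enthalpy stay harmonic. With it the step has a 28.6 kcal/mol barrier in free energy (low modes after Grimme, 1 atm) above the reactant at its lowest located minimum at ωB97M-V/def2-TZVP//B3LYP-D3(BJ)/def2-SVP in the gas phase.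

Does the standard state change the picture? Taken to the other standard state, the step has a 29.0 kcal/mol barrier in free energy (harmonic, 1 M) above the reactant at its lowest located minimum at ωB97M-V/def2-TZVP//B3LYP-D3(BJ)/def2-SVP in the gas phase. With the low modes treated after Grimme, the calculation arrives at a 28.6 kcal/mol barrier in free energy (low modes after Grimme, 1 M) above the reactant at its lowest located minimum at ωB97M-V/def2-TZVP//B3LYP-D3(BJ)/def2-SVP in the gas phase.

From where is all this counted? One molecule goes in, and so there are no partners to separate. The minimum at the reactant end of the path is a starting point of its own, and from it the step has a 29.4 kcal/mol barrier in electronic energy above the minimum at the reactant end of the path at ωB97M-V/def2-TZVP//B3LYP-D3(BJ)/def2-SVP in the gas phase.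

Where does the step lead, once the allene end of the sulfone is made?

The path shows a reaction energy of -2.0 kcal/mol in electronic energy between the minima at the two ends of the path at B3LYP-D3(BJ)/def2-SVP in the gas phase.

The step ends with a reaction energy of -13.3 kcal/mol in electronic energy between the minima at the two ends of the path at ωB97M-V/def2-TZVP//B3LYP-D3(BJ)/def2-SVP in the gas phase.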